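I read the structures as drawn. In `[H]/N=[C:9](/C)[N:1](N)N`, C9 carries a methyl group, a doubly bonded nitrogen and N1, and N1 carries two amino groups. This molecule serves in both members. The other molecule is an alkane: `C[CH3:8]` in the hydrogen member, `C[CH2:8]C` in the methyl member. In the hydrogen member, C8 carries one methyl group and three hydrogens, H8 among them. In the methyl member, C8 carries two methyl groups and two hydrogens, H8 among them. The one change sits on C8 itself. C8 gains a bond to C9 and loses H8. C8-C9 forms, H8-N1 forms, C8-H8 breaks and N1-C9 breaks. The four reacting atoms make a ring of four atoms at the transition state.

What would the extra methyl do? The forecaster reasoned that C8 would come to C9 as the nucleophilic end of the breaking carbon-hydrogen bond. It reasoned that H8 would move to N1 essentially as a proton. The forecaster expected partial carbanion character on C8. It argued that an extra alkyl group should destabilize that negative charge. The extra methyl should also make the tight approach of C8 to C9 costly. A secondary carbon-hydrogen bond should be somewhat weaker than a primary one, and the forecaster judged that advantage to be the smaller effect. The forecaster concluded that the hydrogen member would have the lower barrier, and it guessed a size for the gap.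

Barriers are counted from the complex of the two partners; unless something else is named they are given in electronic energy, in the gas phase, at ωB97M-V/def2-TZVP//B3LYP-D3(BJ)/def2-SVP. The blind forecast that the hydrogen member would have the lower barrier holds: the barrier in electronic energy above the complex of the two partners at ωB97M-V/def2-TZVP//B3LYP-D3(BJ)/def2-SVP in the gas phase for the methyl member, 88.0 kcal/mol, is higher than that for the hydrogen member, 85.8 kcal/mol. On the size of the gap, the blind forecast of 2.5 kcal/mol for the gap by which the hydrogen member would lie below the other, both barriers taken in electronic energy above the complex of the two partners at ωB97M-V/def2-TZVP//B3LYP-D3(BJ)/def2-SVP in the gas phase, came out 0.3 kcal/mol too large, which counts as a hit. I fix the figure. In the calculation, the barrier in electronic energy above the complex of the two partners at ωB97M-V/def2-TZVP//B3LYP-D3(BJ)/def2-SVP in the gas phase of the methyl member lies 2.2 kcal/mol above that of the hydrogen member.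

I turn to the transition states and take the bonds one at a time. The bond orders are of Wiberg's kind, in the IAO basis and the charges are IAO charges, at B3LYP-D3(BJ)/def2-SVP. I begin at C8, where the group was changed. The bond to ask about is C8-H8. The share of its change in bond order that C8-H8 has made at the transition state of the hydrogen member, 81%, and that at the transition state of the methyl member, 82%, are about the same. Then C8-C9, the bond that forms at C8. The share of its change in bond order that C9-C8 has made at the transition state of the hydrogen member, 31%, and the share of its change in bond order that C8-C9 has made at the transition state of the methyl member, 30%, are about the same. I set these two bonds side by side within each member. C8-H8 is further along than C9-C8 at the transition state of the hydrogen member, and C8-H8 is further along than C8-C9 at the transition state of the methyl member.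

Then H8-N1, the other bond that forms. The share of its change in bond order that N1-H8 has made at the transition state of the hydrogen member, 70%, and the share of its change in bond order that H8-N1 has made at the transition state of the methyl member, 70%, are about the same. Then N1-C9, the other bond that breaks. The share of its change in bond order that N1-C9 has made at the transition state of the hydrogen member, 32%, and that at the transition state of the methyl member, 33%, are about the same. How do the two bonds at C9 stand within each member? At the transition state of the hydrogen member, N1-C9 and C9-C8 are about equally far along, and N1-C9 and C8-C9 are about equally far along at the transition state of the methyl member. And the two bonds at N1? At the transition state of the hydrogen member, N1-H8 is further along than N1-C9, and H8-N1 is further along than N1-C9 at the transition state of the methyl member. Where on the path does each saddle point sit? The transition state is central in both members.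

Now the charges, starting again at C8. The charge on C8 at the transition state of the methyl member, -0.39 e, is more positive than that at the transition state of the hydrogen member, -0.56 e. I go on to the other three reacting atoms. The charge on H8 at the transition state of the hydrogen member, 0.29 e, and that at the transition state of the methyl member, 0.29 e, are about the same. The charge on N1 at the transition state of the hydrogen member, 0.04 e, and that at the transition state of the methyl member, 0.04 e, are about the same. The charge on C9 at the transition state of the hydrogen member, 0.24 e, and that at the transition state of the methyl member, 0.23 e, are about the same.

Where does the step end? By the calculation, the reaction energy in electronic energy between the minima at the two ends of the path at ωB97M-V/def2-TZVP//B3LYP-D3(BJ)/def2-SVP in the gas phase for the hydrogen member, 4.5 kcal/mol, and that for the methyl member, 4.0 kcal/mol, are about the same.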